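I start with the drawn cation, `[CH2:1]=[CH:5]C(=[OH+])[C:8](=[CH2:6])[Si](C)(C)C`. C8 carries the trimethylsilyl group and the methylene end C6. The neighbouring carbon carries the protonated oxygen. Beyond that carbon sits C5, with the methylene end C1. So two carbon-carbon double bonds flank that central carbon. The ends C1 and C6 are the atoms to join. I write the change down: C1-C6 forms, C1-C5 drops to a single bond, C8-C6 drops to a single bond, the bond from C8 to the central carbon rises to a double bond, and the carbon-oxygen bond drops to a single bond. The drawn product, `C[Si](C)(C)[C:8]1=C(O)[CH+:5][CH2:1][CH2:6]1`, has a five-membered ring, a hydroxy group on a ring carbon and the formal positive charge on C5.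

I fix the ground next. The saddle point and the minima on both sides were optimised at B3LYP-D3(BJ)/def2-SVP. Every other level is a single point on those geometries. How high is the barrier to closing this ring? What is the reaction energy? How far do both numbers differ from level to level?

I need an energy convention now: unless something else is named, an energy here is an electronic energy at B3LYP-D3(BJ)/def2-SVP in the gas phase, and a barrier is counted from the reactant at its lowest located minimum. The ring closure has a barrier in electronic energy above the reactant at its lowest located minimum at B3LYP-D3(BJ)/def2-SVP in the gas phase that comes to 14.6 kcal/mol. From cation to cation, the step shows a reaction energy of -9.4 kcal/mol in electronic energy between the separate, relaxed molecules of the two sides at B3LYP-D3(BJ)/def2-SVP in the gas phase.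

Now the single points, and I start with M06-2X/6-31G(d). The ring closure has a barrier in electronic energy above the reactant at its lowest located minimum at M06-2X/6-31G(d)//B3LYP-D3(BJ)/def2-SVP in the gas phase that comes to 15.2 kcal/mol. The step shows a reaction energy of -9.0 kcal/mol in electronic energy between the separate, relaxed molecules of the two sides at M06-2X/6-31G(d)//B3LYP-D3(BJ)/def2-SVP in the gas phase. Going from B3LYP-D3(BJ)/def2-SVP to M06-2X/6-31G(d)//B3LYP-D3(BJ)/def2-SVP, in electronic energy in the gas phase, moves the barrier, counted from the reactant at its lowest located minimum, by 0.5 kcal/mol, which counts as about the same.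

I keep that name and swap the basis set. What does M06-2X/def2-TZVP give? The ring closure has a barrier in electronic energy above the reactant at its lowest located minimum at M06-2X/def2-TZVP//B3LYP-D3(BJ)/def2-SVP in the gas phase that comes to 15.2 kcal/mol. The step shows a reaction energy of -8.1 kcal/mol in electronic energy between the separate, relaxed molecules of the two sides at M06-2X/def2-TZVP//B3LYP-D3(BJ)/def2-SVP in the gas phase. Going from B3LYP-D3(BJ)/def2-SVP to M06-2X/def2-TZVP//B3LYP-D3(BJ)/def2-SVP, in electronic energy in the gas phase, moves the barrier, counted from the reactant at its lowest located minimum, by 0.6 kcal/mol, which counts as about the same.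

On to the next name, PBE0-D3(BJ)/def2-SVP. The ring closure has a barrier in electronic energy above the reactant at its lowest located minimum at PBE0-D3(BJ)/def2-SVP//B3LYP-D3(BJ)/def2-SVP in the gas phase that comes to 12.2 kcal/mol. The step shows a reaction energy of -15.3 kcal/mol in electronic energy between the separate, relaxed molecules of the two sides at PBE0-D3(BJ)/def2-SVP//B3LYP-D3(BJ)/def2-SVP in the gas phase. Going from B3LYP-D3(BJ)/def2-SVP to PBE0-D3(BJ)/def2-SVP//B3LYP-D3(BJ)/def2-SVP, in electronic energy in the gas phase, lowers the barrier, counted from the reactant at its lowest located minimum, by 2.4 kcal/mol.

Again I swap the basis set. The ring closure has a barrier in electronic energy above the reactant at its lowest located minimum at PBE0-D3(BJ)/def2-TZVP//B3LYP-D3(BJ)/def2-SVP in the gas phase that comes to 11.8 kcal/mol. The step shows a reaction energy of -14.2 kcal/mol in electronic energy between the separate, relaxed molecules of the two sides at PBE0-D3(BJ)/def2-TZVP//B3LYP-D3(BJ)/def2-SVP in the gas phase. Going from B3LYP-D3(BJ)/def2-SVP to PBE0-D3(BJ)/def2-TZVP//B3LYP-D3(BJ)/def2-SVP, in electronic energy in the gas phase, lowers the barrier, counted from the reactant at its lowest located minimum, by 2.8 kcal/mol.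

One level remains. The ring closure has a barrier in electronic energy above the reactant at its lowest located minimum at ωB97X-D/def2-TZVP//B3LYP-D3(BJ)/def2-SVP in the gas phase that comes to 15.1 kcal/mol. The step shows a reaction energy of -11.2 kcal/mol in electronic energy between the separate, relaxed molecules of the two sides at ωB97X-D/def2-TZVP//B3LYP-D3(BJ)/def2-SVP in the gas phase. Going from B3LYP-D3(BJ)/def2-SVP to ωB97X-D/def2-TZVP//B3LYP-D3(BJ)/def2-SVP, in electronic energy in the gas phase, moves the barrier, counted from the reactant at its lowest located minimum, by 0.5 kcal/mol, which counts as about the same.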